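Chlorine sits on one reacting carbon, and a difluoromethyl group sits on the other: `FC(F)[CH2:6][C:5][Cl:9]>>FC(F)/[CH:6]=[CH:5]/[Cl:9]`. As drawn, from left to right, this step is a 1,2-shift of hydrogen in a singlet carbene. On the left is the carbene: C5 is bonded to C6 and Cl9 and carries no hydrogen. C6, the carbon with the difluoromethyl group, is a methylene carbon holding H6 and a second hydrogen. On the right is an alkene with a chain of three carbons, where C5 holds Cl9 and the former H6, and C6 holds one hydrogen. The drawing places Cl9 and the difluoromethyl group on opposite sides of the double bond. H6 passes from C6 to C5. H6-C5 is the new bond on the product side, and H6-C6 is lost. C6-C5 rises to a double bond. Each reaction energy is taken between the reactant and the product, each at its lowest located minimum; the geometries come from B3LYP-D3(BJ)/def2-SVP and stay the same at both levels; the comparison is of electronic energies in the gas phase. This step's reaction energy reads -58.9 kcal/mol at M06-2X/def2-TZVP and -56.3 kcal/mol at ωB97M-V/def2-TZVP: a shift of +2.6 kcal/mol. In this class, with 117 steps counted, the shift has a median of +2.5 kcal/mol, eight of ten from +1.8 kcal/mol to +3.1 kcal/mol; this step, one of those counted, lies inside that span. On a further step of the class, add 2.5 kcal/mol to the value at M06-2X/def2-TZVP, and the result estimates that step's reaction energy at ωB97M-V/def2-TZVP, give or take 0.7 kcal/mol, as far as that span reaches from the median; such a margin covers the move from one level to the other and says nothing of the error left at the second. This step by the rule: -58.9 kcal/mol plus 2.5 kcal/mol comes to -56.4 kcal/mol, where ωB97M-V/def2-TZVP gives -56.3 kcal/mol; the two values lie 0.1 kcal/mol apart, inside the margin.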